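`CO/[CH:4]=[CH:6]/COC/[CH:8]=[C:5](\C(F)(F)F)[CH:3]=[CH2:9]`

Take the labelled atoms C9, C4, C8 and C6: which bonds have to be made and broken between them? Read them off the reaction as drawn: `CO/[CH:4]=[CH:6]/COC/[CH:8]=[C:5](\C(F)(F)F)[CH:3]=[CH2:9]>>CO[C@@H:4]1[CH2:9][CH:3]=[C:5](C(F)(F)F)[C@H:8]2COC[C@H:6]21`. The step drawn here, read from left to right, is an intramolecular Diels-Alder reaction.

What is the reactant? You have one open chain that carries both reacting parts. At one end stands a terminal methylene carbon, C9, double-bonded to C3. C3 bears one hydrogen and is joined to C5. C5 carries the trifluoromethyl group and is double-bonded to C8. There is your diene: C8, C5, C3, C9. C8 bears one hydrogen and a methylene group. Where does that methylene lead? To an ether oxygen, and from the oxygen through a second methylene group to C6. C6 bears one hydrogen and is double-bonded to C4, and C4 bears one hydrogen and a methoxy group. The link between C8 and C6 is therefore three atoms long: carbon, oxygen, carbon.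

What has to change? Two new bonds form, C9-C4 and C8-C6. No bond breaks outright; three double bonds give way. C4-C6 drops to a single bond. C9-C3 drops to a single bond, and so does C5-C8. C3-C5 rises to a double bond.

What do you get? A new six-membered carbon ring, C4, C9, C3, C5, C8 and C6, with the trifluoromethyl group on C5 and the methoxy group on C4. C9 is now a ring methylene. The link closes a second, five-membered ring with one oxygen, and that ring shares the C8-C6 bond with the carbon ring.

Geometries from B3LYP-D3(BJ)/def2-SVP; on them electronic energies in the gas phase, barriers from the reactant at its lowest located minimum. At B3LYP-D3(BJ)/def2-SVP this step's barrier is 23.7 kcal/mol, at ωB97M-V/def2-TZVP 29.2 kcal/mol: a move by +5.5 kcal/mol. For that change the class's median is +5.0 kcal/mol over 329 steps computed alike; eight of ten lie between +4.1 kcal/mol and +6.1 kcal/mol; this step lies inside that span. The barrier at B3LYP-D3(BJ)/def2-SVP with the class's median added came within 1.1 kcal/mol of the barrier at ωB97M-V/def2-TZVP in eight of ten or more of these steps: allow for as much on a next step of the class. Held against this step: the sum, 28.7 kcal/mol, lies 0.5 kcal/mol from the barrier at ωB97M-V/def2-TZVP, 29.2 kcal/mol: inside the allowance.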